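The alkene `C/[CH:6]=[CH:9]\CC#N` carries a methyl group on C6 and a cyanomethyl group on C9, cis across the double bond. Nitrous oxide, `[N-:3]=[N+:8]=[O:7]`, ends in N3 and O7, with N8 at its centre. Drawn as a whole, the step is `[N-:3]=[N+:8]=[O:7].C/[CH:6]=[CH:9]\CC#N>>C[C@H:6]1[O:7][N:8]=[N:3][C@H:9]1CC#N`. Two bonds form, O7-C6 and N3-C9, and the product carries a five-membered ring. As drawn, from left to right, this step is a 1,3-dipolar cycloaddition of nitrous oxide to an alkene.

The forecaster reasoned that nitrous oxide was a sluggish partner with low-lying frontier orbitals. It thought that part of the molecule's stabilization would be given up as the linear chain bent. Neither substituent should offer strong activation of the alkene. The barrier should thus reflect the reluctance of nitrous oxide itself. The forecaster argued that trading two pi bonds for two sigma bonds would release energy. It reasoned that the lost stabilization, the weak oxygen-nitrogen bond and the new ring would reduce that gain.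

How high does the saddle point lie? Energies are given in electronic energy at ωB97M-V/def2-TZVP//B3LYP-D3(BJ)/def2-SVP in the gas phase and a barrier is counted from the separated molecules, unless something else is named. The calculation finds a barrier of 27.7 kcal/mol at ωB97M-V/def2-TZVP//B3LYP-D3(BJ)/def2-SVP in the gas phase, in electronic energy, above the separated molecules. The blind forecast of 29.0 kcal/mol for the barrier in electronic energy above the separated molecules at ωB97M-V/def2-TZVP//B3LYP-D3(BJ)/def2-SVP in the gas phase was 1.3 kcal/mol too high, which counts as a hit.

Zero-point energy is the vibrational energy that a molecule keeps even in its lowest vibrational state. With that term included, the barrier stands at a barrier of 28.7 kcal/mol at ωB97M-V/def2-TZVP//B3LYP-D3(BJ)/def2-SVP in the gas phase, in electronic energy with zero-point energy, above the separated molecules. Enthalpy brings a barrier of 27.9 kcal/mol at ωB97M-V/def2-TZVP//B3LYP-D3(BJ)/def2-SVP in the gas phase, in enthalpy, above the separated molecules. Going from electronic energy to enthalpy at B3LYP-D3(BJ)/def2-SVP in the gas phase moves the barrier, counted from the separated molecules, by 0.2 kcal/mol: the two values count as about the same. Free energy comes next, with a barrier of 40.1 kcal/mol at ωB97M-V/def2-TZVP//B3LYP-D3(BJ)/def2-SVP in the gas phase, in free energy (harmonic, 1 atm), above the separated molecules. Going from electronic energy to free energy (harmonic, 1 atm) at B3LYP-D3(BJ)/def2-SVP in the gas phase raises the barrier, counted from the separated molecules, by 12.4 kcal/mol. The low modes after Grimme give a barrier of 40.1 kcal/mol at ωB97M-V/def2-TZVP//B3LYP-D3(BJ)/def2-SVP in the gas phase, in free energy (low modes after Grimme, 1 atm), above the separated molecules. The other standard state gives a barrier of 38.2 kcal/mol at ωB97M-V/def2-TZVP//B3LYP-D3(BJ)/def2-SVP in the gas phase, in free energy (low modes after Grimme, 1 M), above the separated molecules. Going from electronic energy to free energy (low modes after Grimme, 1 M) at B3LYP-D3(BJ)/def2-SVP in the gas phase raises the barrier, counted from the separated molecules, by 10.5 kcal/mol.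

All of these values start from the separated molecules. The complex of the two partners offers another zero, and from it the count yields a barrier of 30.3 kcal/mol at ωB97M-V/def2-TZVP//B3LYP-D3(BJ)/def2-SVP in the gas phase, in electronic energy, above the complex of the two partners. Counted from the complex of the two partners the barrier in electronic energy at B3LYP-D3(BJ)/def2-SVP in the gas phase is 4.0 kcal/mol higher than counted from the separated molecules. One caution: in a basis of this size each partner borrows the other's basis functions once the two are close, which lowers the complex and the transition state by a few kcal/mol against the separated molecules (basis-set superposition). From the same complex, free energy stands at a barrier of 32.9 kcal/mol at ωB97M-V/def2-TZVP//B3LYP-D3(BJ)/def2-SVP in the gas phase, in free energy (low modes after Grimme, 1 M), above the complex of the two partners.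

The path ends at the product. The two ends show a reaction energy of -10.7 kcal/mol at ωB97M-V/def2-TZVP//B3LYP-D3(BJ)/def2-SVP in the gas phase, in electronic energy, between the minima at the two ends of the path. Another value is a reaction energy of -4.6 kcal/mol at B3LYP-D3(BJ)/def2-SVP in the gas phase, in electronic energy, between the minima at the two ends of the path. The full molecules give a reaction energy of -13.3 kcal/mol at ωB97M-V/def2-TZVP//B3LYP-D3(BJ)/def2-SVP in the gas phase, in electronic energy, between the separate, relaxed molecules of the two sides. The blind forecast of -13.0 kcal/mol for the reaction energy in electronic energy between the separate, relaxed molecules of the two sides at ωB97M-V/def2-TZVP//B3LYP-D3(BJ)/def2-SVP in the gas phase was 0.3 kcal/mol too high, which counts as a hit.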